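`C[C:8]#[N+:1][CH2-:9].CO[C:5]#[C:7]C`

Two bonds have to be made in this step, C8-C5 and C9-C7, and no bond has to be broken outright. Here is the reaction as drawn: `C[C:8]#[N+:1][CH2-:9].CO[C:5]#[C:7]C>>CO[C:5]1=[C:7](C)[CH2:9][N:1]=[C:8]1C`. Start on the left of the arrow, with the molecule that holds C8, N1 and C9. C8 carries a methyl group and is drawn with a triple bond to N1, N1 bears the formal positive charge, and C9 is a methylene end with the formal negative charge, joined to N1 by a single bond. Its partner is an alkyne: C5 carries a methoxy group, C7 carries a methyl group, and C5-C7 is drawn as a triple bond.

Now cross the arrow. On the right, C8 is bonded to C5, C9 is bonded to C7, and C5-C7 is drawn as a double bond. N1 has a double bond to C8 and a single bond to C9, and both formal charges are gone. The methoxy group and the two methyl groups stay where they were, and no hydrogen moves. You can count the ring of the drawn product for yourself: it has five atoms.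

The step drawn here, read from left to right, is a 1,3-dipolar cycloaddition of a nitrile ylide to an alkyne.

We will walk the path from the left side to the right, and at each stop you look at the atoms named. A word on the numbers you will hear: here the level is B3LYP-D3(BJ)/def2-SVP in the gas phase, energies are told in electronic energy and a barrier is measured from the complex of the two partners, save where something else is named. Also, by bond order is meant the Wiberg bond order in the IAO basis.

Watch the two pairs of atoms, C8 with C5 and C9 with C7: the point at 1% of the stretch of the path in which the bonds change has an electronic energy at B3LYP-D3(BJ)/def2-SVP in the gas phase of 10.5 kcal/mol above the complex of the two partners, with 2.57 Å for C8-C5 (bond order 0.07), 3.10 Å for C9-C7 (0.04).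

Where does the transition state lie? The transition state comes at 26% of the stretch of the path in which the bonds change. And how high is it? The calculation gives a barrier that comes to 13.1 kcal/mol in electronic energy above the complex of the two partners at B3LYP-D3(BJ)/def2-SVP in the gas phase. Beside it stands a barrier that comes to 14.0 kcal/mol in electronic energy above the complex of the two partners at ωB97M-V/def2-TZVP//B3LYP-D3(BJ)/def2-SVP in the gas phase. How far have the two forming bonds come at that saddle point? At the transition state the two forming bonds stand, on average, at 17% of their change in bond order; under 40% counts as early and over 60% as late, so it is early; the per cent of the stretch measures something else, the place on the way. The path runs in one stage.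

Go on along the path, and look again at the same two pairs, C8 with C5 and C9 with C7: the point at 74% of the stretch of the path in which the bonds change has an electronic energy at B3LYP-D3(BJ)/def2-SVP in the gas phase of 30.8 kcal/mol below the complex of the two partners, with 1.70 Å for C8-C5 (bond order 0.88), 2.14 Å for C9-C7 (0.75). The path goes on beyond the point at 74% of that stretch: the energy there is still 61.8 kcal/mol above the minimum at the product end of the path. The step comes out with a reaction energy of -92.6 kcal/mol in electronic energy between the minima at the two ends of the path at B3LYP-D3(BJ)/def2-SVP in the gas phase.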